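`C[B:1](C)[C@H:7]1[CH:9]=[CH:6][C:8](CC#N)=[CH:5]1`

B1-C9 has to be made and B1-C7 has to be broken in `C[B:1](C)[C@H:7]1[CH:9]=[CH:6][C:8](CC#N)=[CH:5]1>>C[B:1](C)[C@@H:9]1[CH:7]=[CH:5][C:8](CC#N)=[CH:6]1`. The step drawn here, read from left to right, is a [1,5]-sigmatropic shift of a boryl group around a cyclopentadiene ring. The two sides of this step are mirror images of one molecule, which a drawing without stereo marks does not show: the step is degenerate.

What is the reactant? It is a cyclopentadiene, a five-membered carbon ring with C7 as its saturated ring atom. C7 bears one hydrogen and the boron atom B1, and B1 carries two methyl groups. The ring's double bonds are C9-C6 and C8-C5, and a single bond joins C6 to C8.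

What else sits on the ring? C8 bears a cyanomethyl group, a methylene carbon joined to the cyano group.

Which carbon receives the boron? It is C9, a direct ring neighbour of C7.

What is new in the product? B1 now stands on C9, which bears one hydrogen and is the saturated ring atom. C7 has become an alkene carbon. C7-C5 rises to a double bond and C6-C8 rises to a double bond, while C9-C6 drops to a single bond and C8-C5 drops to a single bond.

Electronic energies in the gas phase, barriers from the reactant at its lowest located minimum; both levels on geometries from B3LYP-D3(BJ)/def2-SVP.

This step's barrier is 4.9 kcal/mol at B3LYP/def2-SVP and 4.6 kcal/mol at B3LYP-D3(BJ)/def2-SVP: it moves by -0.3 kcal/mol. For that change the class's median is +0.1 kcal/mol over 92 steps computed alike; eight of ten lie between -0.9 kcal/mol and +0.8 kcal/mol; this step lies inside that span. The class's median move is small, +0.1 kcal/mol, so it is the allowance that counts; for a next step computed alike, put the B3LYP-D3(BJ)/def2-SVP barrier at the B3LYP/def2-SVP barrier plus the class's median, allowance 1.0 kcal/mol: eight of ten or more of the counted steps lay inside. If nothing is added, this step's barrier at B3LYP/def2-SVP is 0.3 kcal/mol off the one at B3LYP-D3(BJ)/def2-SVP; the sum with the median, 5.0 kcal/mol, is 0.4 kcal/mol off, within the allowance; here the barrier at B3LYP/def2-SVP taken as it is lies nearer than the sum. The 92 steps counted do not include this step.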